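`[C-:8]#[O+:2].CC(C)=[C:4](N)[NH:1]O`

In the drawn reactants, the alkene carbon C4 carries an amino group and the nitrogen N1, while the other carbon of that double bond carries two methyl groups; N1 carries one hydrogen and a hydroxyl group, and the second molecule is carbon monoxide, with C8 triple-bonded to O2: `[C-:8]#[O+:2].CC(C)=[C:4](N)[NH:1]O>>CC(C)=[C:4](N)[C:8](=[O:2])[NH:1]O`. In this step a carbon-carbon bond forms, a carbon-nitrogen bond forms, a carbon-nitrogen bond breaks and a carbon-oxygen triple bond becomes a double bond; the steps of its class, steps that start from two molecules, taken from a public data set and computed anew, all share this pattern of bonds between the same elements. The sorting looks at the changing bonds and at which of them share an atom, at nothing beyond in the molecules; the members hold up to 10 non-hydrogen atoms. C8 bears nothing but O2, and the drawing places a formal negative charge on C8 and a formal positive charge on O2. Neither the amino group nor the hydroxyl group carries a formal charge as drawn. Two new bonds reach C8: C8-C4 forms and N1-C8 forms. N1-C4 breaks in the same step, and C8-O2 drops to a double bond. At the saddle point, C4, C8 and N1 form a three-membered ring, and O2 lies outside it. The product holds a carbonyl group at C8, bonded to both C4 and N1: C4 now bears C8 in place of N1, and N1 bears C8 in place of C4. Counted from the separated molecules: electronic energies, gas phase, geometries from B3LYP-D3(BJ)/def2-SVP throughout. From B3LYP-D3(BJ)/def2-SVP to ωB97M-V/def2-TZVP this step's barrier goes from 54.5 kcal/mol to 65.9 kcal/mol: by +11.4 kcal/mol. For that change the class's median is +8.7 kcal/mol over 68 steps computed alike; eight of ten lie between +6.4 kcal/mol and +11.5 kcal/mol; this step lies inside that span. What carries over to a next step computed alike is the barrier at B3LYP-D3(BJ)/def2-SVP plus the class's median, with an allowance of 2.8 kcal/mol, as an estimate of the barrier at ωB97M-V/def2-TZVP: in the class itself that held for eight of ten or more of the steps. If nothing is added, this step's barrier at B3LYP-D3(BJ)/def2-SVP is 11.4 kcal/mol off the one at ωB97M-V/def2-TZVP; once the median is added the distance is 2.7 kcal/mol (the sum: 63.2 kcal/mol): within the allowance. The 68 steps counted include this step.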